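`C/[N+:7]([CH2-:6])=[CH:2]/[C:9](C)=O.O=C[CH:8]=[CH2:4]`

Which bonds have to be made and broken between C2, C4, C6 and C8 in `C/[N+:7]([CH2-:6])=[CH:2]/[C:9](C)=O.O=C[CH:8]=[CH2:4]>>C[N:7]1[CH2:6][C@@H:8](C=O)[CH2:4][C@H:2]1[C:9](C)=O`?

The step drawn here, read from left to right, is a 1,3-dipolar cycloaddition of an azomethine ylide to an alkene.

Two carbon-carbon bonds form, C2-C4 and C6-C8, and no bond breaks. C4-C8 and C2-N7 each drop to a single bond. Each new bond joins a carbon of the ylide to a carbon of the alkene.

What does the ylide carry at its reacting atoms? In `C/[N+:7]([CH2-:6])=[CH:2]/[C:9](C)=O` the chain of three atoms runs C6, N7, C2. N7 stands in the middle and carries a methyl group and a formal positive charge. C6 is a methylene end with a formal negative charge. C2 is joined to N7 by a double bond and carries one hydrogen and an acetyl group, whose carbonyl carbon is C9.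

What does the alkene carry? The partner `O=C[CH:8]=[CH2:4]` is acrolein. C4 is the methylene end of its double bond and bears two hydrogens and no other group. C8 is the inner carbon and bears one hydrogen and a formyl group.

Which atom meets which? C6, the methylene end of the ylide, meets C8, the carbon with the formyl group. C2, the carbon with the acetyl group, meets C4, the methylene end of the alkene.

What is new in the product? The structure `C[C:9](=O)[C@@H:2]1[CH2:4][C@H:8](C=O)[CH2:6][N:7]1C` has a ring of five atoms, closed through nitrogen, and it holds no formal charges. C4 stands in that ring between the carbon with the acetyl group and the carbon with the formyl group. C2 and C8 are now stereocentres, each drawn with a defined configuration.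

Gas phase, electronic energies, barriers from the complex of the two partners; the geometries come from B3LYP-D3(BJ)/def2-SVP. The transition state computed for this step is the exo one. The two molecules first bind to a complex that lies 1.2 kcal/mol below them at B3LYP/def2-SVP; from the separated molecules the saddle point stands at 5.3 kcal/mol: the barriers here count from the complex, where the climb starts. Keep basis-set superposition in mind: with a double-zeta basis, partners that sit close use each other's basis functions, so the complex and the saddle point both come out a few kcal/mol too low relative to the separated molecules. From B3LYP/def2-SVP to B3LYP-D3(BJ)/def2-SVP this step's barrier goes from 6.5 kcal/mol to 4.5 kcal/mol: by -2.0 kcal/mol. Of its class 308 steps are computed alike: for them that move has a median of -2.1 kcal/mol, and eight of ten lie between -3.2 kcal/mol and -1.3 kcal/mol: this step lies inside that span. Add the class's median to a barrier at B3LYP/def2-SVP: in eight of ten or more of these steps the sum lay within 1.1 kcal/mol of the barrier at B3LYP-D3(BJ)/def2-SVP; on a next step of the class allow for as much. On this step itself 6.5 kcal/mol with the median added gives 4.4 kcal/mol, 0.1 kcal/mol from the 4.5 kcal/mol at B3LYP-D3(BJ)/def2-SVP: within that allowance; taken as it is, the barrier at B3LYP/def2-SVP misses that at B3LYP-D3(BJ)/def2-SVP by 2.0 kcal/mol; this step is itself among the 308 steps counted.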